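`COC(=O)[C:2]#[N+:6][N-:1]C.COCC[C:7]#[CH:5]`

The ester group sits on C2 of `COC(=O)[C:2]#[N+:6][N-:1]C`, and the methyl group sits on N1 at the other end of the same three-atom chain, with N6 in the middle. In the terminal alkyne `COCC[C:7]#[CH:5]`, C7 carries a two-carbon chain ending in a methoxy group, and C5 carries one hydrogen. The right side of the reaction is `COCC[c:7]1[c:2](C(=O)OC)[n:6][n:1](C)[cH:5]1`. As drawn, from left to right, this step is a 1,3-dipolar cycloaddition of a nitrile imine to an alkyne.

The nitrile imine is drawn with two formal charges, plus on N6 and minus on N1. The product is a pyrazole, a ring of five atoms drawn with no formal charges. Two new bonds appear on the product side. C2-C7 forms between the carbon bearing the ester group and the alkyne carbon bearing the chain. N1-C5 forms between the methylated nitrogen and the alkyne carbon bearing the hydrogen. No bond is gone from the drawing: C2-N6 and C7-C5 are triple bonds on the left and ring bonds on the right. In the product, the ester group and the chain stand on neighbouring ring carbons, C2 and C7, while the methyl group and the hydrogen stand on the neighbouring ring atoms N1 and C5.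

Reaction energies are differences between the separate, relaxed molecules of the two sides; the geometries come from B3LYP-D3(BJ)/def2-SVP and stay the same at both levels; the comparison is of electronic energies in the gas phase. From B3LYP-D3(BJ)/def2-SVP to B3LYP-D3(BJ)/def2-TZVP this step's reaction energy goes from -114.9 kcal/mol to -105.1 kcal/mol: the reaction energy shifts by +9.8 kcal/mol. For this class (384 counted steps), the median shift is +8.7 kcal/mol, with eight of ten between +7.9 kcal/mol and +10.2 kcal/mol; this step is among those counted and lies inside that span. For a further step of this class, the reaction energy at B3LYP-D3(BJ)/def2-TZVP is estimated as the one at B3LYP-D3(BJ)/def2-SVP plus 8.7 kcal/mol, give or take 1.5 kcal/mol (how far the span above reaches from its median); what the margin covers is the shift's spread among the counted steps, not the error of either level. On this step: -114.9 kcal/mol plus 8.7 kcal/mol gives -106.2 kcal/mol; the calculation at B3LYP-D3(BJ)/def2-TZVP has -105.1 kcal/mol; the difference, 1.1 kcal/mol, is inside the margin.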